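`O=[N+]([O-])/[CH:1]=[CH:8]/[CH:2]=[CH2:9].C=CC(=O)[CH:3]=[CH2:7]`

A nitro group sits on C1, which ends the four-carbon chain of C1, C8, C2 and C9, with C9 as its methylene end. In the other partner a carbonyl group sits on C3, and C7 is the methylene end of the double bond to C3. The step as drawn is `O=[N+]([O-])/[CH:1]=[CH:8]/[CH:2]=[CH2:9].C=CC(=O)[CH:3]=[CH2:7]>>C=CC(=O)[C@H:3]1[C@H:1]([N+](=O)[O-])[CH:8]=[CH:2][CH2:9][CH2:7]1`.

As drawn, from left to right, this step is a Diels-Alder reaction.

Which bonds change? C9-C7 forms and C1-C3 forms, so a ring of six carbons closes. C2-C8 rises to a double bond, while C8-C1, C9-C2 and C7-C3 each drop to a single bond. The path taken here is exo, with the carbonyl group s-cis to the reacting C7-C3 double bond.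

What should this cost? The forecaster reasoned that both partners were electron-poor. It expected neither frontier pairing to be strong. The forecaster thought that C1 and C3 would be an awkward match, mistaking them for two electrophilic-leaning carbons, when the nitro and carbonyl groups in fact make the far ends, C9 and C7, electrophilic. For the overall energy, it reasoned that trading two pi bonds for two sigma bonds should pay off. The nitro group's lost conjugation should give back part of that gain.

How high is the barrier? The level is ωB97M-V/def2-TZVP//B3LYP-D3(BJ)/def2-SVP in the gas phase and the energies are given in electronic energy, unless something else is named; a barrier is counted from the separated molecules. The calculation finds a 14.9 kcal/mol barrier in electronic energy above the separated molecules at ωB97M-V/def2-TZVP//B3LYP-D3(BJ)/def2-SVP in the gas phase. The blind forecast of 23.0 kcal/mol for the barrier in electronic energy above the separated molecules at ωB97M-V/def2-TZVP//B3LYP-D3(BJ)/def2-SVP in the gas phase came out 8.1 kcal/mol too high.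

What do the other kinds of energy say? Zero-point energy is the vibrational energy that a molecule keeps even in its lowest state, and a bare electronic energy leaves it out. With this term the step has a 16.8 kcal/mol barrier in electronic energy with zero-point energy above the separated molecules at ωB97M-V/def2-TZVP//B3LYP-D3(BJ)/def2-SVP in the gas phase. Enthalpy comes next, with a 16.0 kcal/mol barrier in enthalpy above the separated molecules at ωB97M-V/def2-TZVP//B3LYP-D3(BJ)/def2-SVP in the gas phase. The harmonic treatment of free energy brings a 29.7 kcal/mol barrier in free energy (harmonic, 1 atm) above the separated molecules at ωB97M-V/def2-TZVP//B3LYP-D3(BJ)/def2-SVP in the gas phase. Grimme's treatment of the low modes brings a 30.5 kcal/mol barrier in free energy (low modes after Grimme, 1 atm) above the separated molecules at ωB97M-V/def2-TZVP//B3LYP-D3(BJ)/def2-SVP in the gas phase. A change of standard state then leads to a 28.6 kcal/mol barrier in free energy (low modes after Grimme, 1 M) above the separated molecules at ωB97M-V/def2-TZVP//B3LYP-D3(BJ)/def2-SVP in the gas phase.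

From where is the climb counted? All of these start from the separated molecules. The two partners also form a complex, and from there the calculation has a 19.4 kcal/mol barrier in electronic energy above the complex of the two partners at ωB97M-V/def2-TZVP//B3LYP-D3(BJ)/def2-SVP in the gas phase. Counting from that complex with Grimme's low modes yields a 22.6 kcal/mol barrier in free energy (low modes after Grimme, 1 atm) above the complex of the two partners at ωB97M-V/def2-TZVP//B3LYP-D3(BJ)/def2-SVP in the gas phase.

Where does the step lead? The calculation arrives at a reaction energy of -48.8 kcal/mol in electronic energy between the separate, relaxed molecules of the two sides at ωB97M-V/def2-TZVP//B3LYP-D3(BJ)/def2-SVP in the gas phase. The blind forecast of -35.0 kcal/mol for the reaction energy in electronic energy between the separate, relaxed molecules of the two sides at ωB97M-V/def2-TZVP//B3LYP-D3(BJ)/def2-SVP in the gas phase came out 13.8 kcal/mol too high. The path itself has a reaction energy of -42.1 kcal/mol in electronic energy between the minima at the two ends of the path at ωB97M-V/def2-TZVP//B3LYP-D3(BJ)/def2-SVP in the gas phase. The same two minima carry a reaction energy of -38.4 kcal/mol in electronic energy between the minima at the two ends of the path at B3LYP-D3(BJ)/def2-SVP in the gas phase.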